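Let us read the two drawings on the board before anything else. In `N#C[C:7]#[N+:9][O-:4]` the carbon C7 carries a cyano group, is triply bonded to N9, and N9 bears the formal positive charge while O4 bears the negative one. In `CC(=O)/[CH:1]=[CH:5]/N(C)C` the alkene carbon C1 carries an acetyl group and the alkene carbon C5 carries a dimethylamino group, the two groups trans across the double bond. In the product `CC(=O)[C@H:1]1[O:4][N:9]=[C:7](C#N)[C@@H:5]1N(C)C` we see that C7-C5 forms and O4-C1 forms, so two new bonds close a ring. As drawn, C7-N9 drops to a double bond and C5-C1 drops to a single bond. At the saddle point the reacting atoms form a ring of five atoms, and the acetyl carbonyl group is s-cis to the reacting C5-C1 double bond. The saddle point and the minima on both sides were optimised at B3LYP-D3(BJ)/def2-SVP in the gas phase; each other level is a single point on those geometries.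

What do we want to know? How high is the climb from the two separate molecules, and by how much does the number differ when we keep the geometries and change the level?

We fix our convention: barriers are counted from the separated molecules; unless something else is named they are given in electronic energy, in the gas phase, at B3LYP-D3(BJ)/def2-SVP.

We take the shifts one by one, beginning with the level that keeps the same family name. Set against B3LYP-D3(BJ)/def2-SVP, B3LYP/6-31G(d)//B3LYP-D3(BJ)/def2-SVP raises the barrier, counted from the separated molecules, by 5.7 kcal/mol, both in electronic energy in the gas phase. Next we keep the method and change the basis set: set against B3LYP-D3(BJ)/def2-SVP, B3LYP-D3(BJ)/def2-TZVP//B3LYP-D3(BJ)/def2-SVP raises the barrier, counted from the separated molecules, by 2.2 kcal/mol, both in electronic energy in the gas phase. Then comes the other hybrid in the original basis set: set against B3LYP-D3(BJ)/def2-SVP, PBE0-D3(BJ)/def2-SVP//B3LYP-D3(BJ)/def2-SVP moves the barrier, counted from the separated molecules, by 0.7 kcal/mol, which counts as about the same, both in electronic energy in the gas phase. The remaining level is the range-separated one: set against B3LYP-D3(BJ)/def2-SVP, ωB97M-V/def2-TZVP//B3LYP-D3(BJ)/def2-SVP raises the barrier, counted from the separated molecules, by 3.7 kcal/mol, both in electronic energy in the gas phase.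

Now the barriers themselves, in the same order. For our starting level we write down a 12.6 kcal/mol barrier in electronic energy above the separated molecules at B3LYP-D3(BJ)/def2-SVP in the gas phase. Beside it goes an 18.3 kcal/mol barrier in electronic energy above the separated molecules at B3LYP/6-31G(d)//B3LYP-D3(BJ)/def2-SVP in the gas phase. The third entry on the board is a 14.8 kcal/mol barrier in electronic energy above the separated molecules at B3LYP-D3(BJ)/def2-TZVP//B3LYP-D3(BJ)/def2-SVP in the gas phase. Under that we put a 13.3 kcal/mol barrier in electronic energy above the separated molecules at PBE0-D3(BJ)/def2-SVP//B3LYP-D3(BJ)/def2-SVP in the gas phase. The fifth entry is a 16.3 kcal/mol barrier in electronic energy above the separated molecules at ωB97M-V/def2-TZVP//B3LYP-D3(BJ)/def2-SVP in the gas phase.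

How do the two sides of the equation compare in energy? At the geometry's own level the computation yields a reaction energy of -27.6 kcal/mol in electronic energy between the separate, relaxed molecules of the two sides at B3LYP-D3(BJ)/def2-SVP in the gas phase. Then we have a reaction energy of -24.5 kcal/mol in electronic energy between the separate, relaxed molecules of the two sides at B3LYP/6-31G(d)//B3LYP-D3(BJ)/def2-SVP in the gas phase. With the other basis set we note a reaction energy of -24.5 kcal/mol in electronic energy between the separate, relaxed molecules of the two sides at B3LYP-D3(BJ)/def2-TZVP//B3LYP-D3(BJ)/def2-SVP in the gas phase. The next line holds a reaction energy of -33.9 kcal/mol in electronic energy between the separate, relaxed molecules of the two sides at PBE0-D3(BJ)/def2-SVP//B3LYP-D3(BJ)/def2-SVP in the gas phase. At the bottom of the board stands a reaction energy of -40.0 kcal/mol in electronic energy between the separate, relaxed molecules of the two sides at ωB97M-V/def2-TZVP//B3LYP-D3(BJ)/def2-SVP in the gas phase.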